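The bonds to be made and broken can be read straight off the drawing: `C=CC[N+:9](=[CH2:1])[O-:5].C/[CH:2]=[CH:7]/C=O>>C=CC[N:9]1[CH2:1][C@H:7](C=O)[C@@H:2](C)[O:5]1`. The step drawn here, read from left to right, is a 1,3-dipolar cycloaddition of a nitrone to an alkene.

Two bonds have to be made, C1-C7 and O5-C2, and nothing is broken outright in the drawing. C1-N9 drops to a single bond, and C7-C2 drops to a single bond as well. The nitrone, `C=CC[N+:9](=[CH2:1])[O-:5]`, brings three of the reacting atoms in a row: the methylene carbon C1, the nitrogen N9 and the oxygen O5. C1 is double-bonded to N9 and carries two hydrogens. N9 has the formal positive charge and also carries an allyl group, whose own carbon-carbon double bond is not among the bonds that change. O5 is tied to N9 alone and has the formal negative charge. The alkene, `C/[CH:2]=[CH:7]/C=O`, is drawn trans and brings the other two reacting atoms, C2 and C7. C2 carries a methyl group and one hydrogen. C7 carries an aldehyde group and one hydrogen, so the aldehyde carbon sits directly on the double bond. Reading the two new bonds against those substituents, the methylene end of the nitrone goes to the aldehyde-bearing carbon, and the oxygen goes to the methyl-bearing carbon. What is new in the product is a saturated ring of five atoms, N9, C1, C7, C2 and O5, with no formal charges left. N9 keeps its allyl group, and C7 and C2 are now stereocentres that keep the aldehyde and the methyl group.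

Counted from the separated molecules: electronic energies, gas phase, geometries from B3LYP-D3(BJ)/def2-SVP throughout. The transition state computed for this step is the exo one. This step's barrier reads 4.7 kcal/mol at B3LYP-D3(BJ)/def2-SVP and 9.4 kcal/mol at B3LYP-D3(BJ)/def2-TZVP, a move by +4.7 kcal/mol. Among the 299 steps of its class computed alike the median move is +5.5 kcal/mol; between +4.3 kcal/mol and +6.6 kcal/mol lie eight of ten: this step lies inside that span. The barrier at B3LYP-D3(BJ)/def2-SVP with the class's median added came within 1.2 kcal/mol of the barrier at B3LYP-D3(BJ)/def2-TZVP in eight of ten or more of these steps: allow for as much on a next step of the class. For this step the sum is 10.2 kcal/mol and the barrier at B3LYP-D3(BJ)/def2-TZVP 9.4 kcal/mol: 0.8 kcal/mol apart, within the allowance.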